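Take the reaction as drawn and read it with me, atom by atom: `C[C:8]#[N+:1][N-:2]/[CH:10]=[C:7](/C1CCC1)[CH3:6]>>C/[CH:8]=[N:1]/[N:2]=[CH:10]\[C:7](C1CCC1)=[CH2:6]`. What sits around the reacting atoms? C8 carries a methyl group and a triple bond to N1, N1 bears the formal plus charge, and its neighbour N2 bears the formal minus charge. N2 is joined to C10, a carbon with one hydrogen, and C10 has a double bond to C7. C7 carries a cyclobutyl group and the methyl group C6, and H6 is one of the hydrogens of that methyl group.

Now look across the arrow. What has to change? The H6-C6 bond breaks and the H6-C8 bond forms. C6-C7 rises to a double bond, C7-C10 drops to a single bond, C10-N2 rises to a double bond, and C8-N1 drops to a double bond. On the product side, C8 holds the former H6 and its methyl group, N1 and N2 carry no formal charge, and C6 is a methylene end.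

As drawn, from left to right, this step is a [1,6] shift of hydrogen from a methyl group, cis to the dipole on the far carbon of the vinyl group, to the nitrile carbon of an N-vinyl nitrile imine, giving an azine. This shift is one of two rival steps of this nitrile imine, and this calculation does not show it to beat the other, ring closure to a 4H-pyrazole.

So what is open? How high is the barrier, and does its value stay put when you change the kind of energy you quote? You need a convention before you answer that: here the level is ωB97M-V/def2-TZVP//B3LYP-D3(BJ)/def2-SVP in the gas phase, energies are told in electronic energy and a barrier is measured from the reactant at its lowest located minimum, save where something else is named. Start from the bare number. For this saddle point the calculation gives a 26.9 kcal/mol barrier at ωB97M-V/def2-TZVP//B3LYP-D3(BJ)/def2-SVP in the gas phase, in electronic energy, above the reactant at its lowest located minimum.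

Now go from one kind of energy to the next. What comes with the vibrations at their zero point? You now have a 24.3 kcal/mol barrier at ωB97M-V/def2-TZVP//B3LYP-D3(BJ)/def2-SVP in the gas phase, in electronic energy with zero-point energy, above the reactant at its lowest located minimum. And the next kind along? Here you read a 23.3 kcal/mol barrier at ωB97M-V/def2-TZVP//B3LYP-D3(BJ)/def2-SVP in the gas phase, in enthalpy, above the reactant at its lowest located minimum. What about free energy? The harmonic treatment brings a 26.1 kcal/mol barrier at ωB97M-V/def2-TZVP//B3LYP-D3(BJ)/def2-SVP in the gas phase, in free energy (harmonic, 1 atm), above the reactant at its lowest located minimum. Change the treatment of the low modes and you reach a 25.6 kcal/mol barrier at ωB97M-V/def2-TZVP//B3LYP-D3(BJ)/def2-SVP in the gas phase, in free energy (low modes after Grimme, 1 atm), above the reactant at its lowest located minimum.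

One choice remains. The standard state of a free energy is the reference condition at which every species is counted, and for dissolved species that condition is a fixed concentration. Switch to that convention, and the harmonic treatment brings a 26.1 kcal/mol barrier at ωB97M-V/def2-TZVP//B3LYP-D3(BJ)/def2-SVP in the gas phase, in free energy (harmonic, 1 M), above the reactant at its lowest located minimum. With the low modes treated as before, you have a 25.6 kcal/mol barrier at ωB97M-V/def2-TZVP//B3LYP-D3(BJ)/def2-SVP in the gas phase, in free energy (low modes after Grimme, 1 M), above the reactant at its lowest located minimum.

Where does the step lead? The shift has a -27.8 kcal/mol reaction energy at ωB97M-V/def2-TZVP//B3LYP-D3(BJ)/def2-SVP in the gas phase, in electronic energy, between the minima at the two ends of the path. It also has a -21.9 kcal/mol reaction energy at B3LYP-D3(BJ)/def2-SVP in the gas phase, in electronic energy, between the minima at the two ends of the path.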